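`C/C(=C\N)C[C:7](O)=[O:9].[H][H]`

Ring first: at the saddle point the reacting atoms C7, O9, Ha and Hb form a ring of four atoms, in this step: `C/C(=C\N)C[C:7](O)=[O:9].[H][H]>>C/C(=C\N)C[CH:7](O)[OH:9]`. The bonds that change in this step: a carbon-hydrogen bond forms, a hydrogen-oxygen bond forms, a hydrogen-hydrogen bond breaks and a carbon-oxygen double bond becomes a single bond; the members of its class, steps that start from two molecules, drawn from a public data set and recomputed here, share this pattern. Membership goes by the changing bonds and by which of them share an atom, not by what else the molecules bear; the largest member has 9 non-hydrogen atoms.

Take the molecules in turn. One molecule is a carboxylic acid. Its carboxyl carbon C7 carries three neighbours: the hydroxyl oxygen, the carbonyl oxygen O9 and a methylene carbon. That methylene group is joined to a carbon-carbon double bond; the alkene carbon next to it bears a methyl group, and the other alkene carbon bears an amino group and one hydrogen. The other molecule is plain molecular hydrogen, Hb and Ha joined to each other and to nothing else. Both molecules are neutral as drawn, and no reacting atom carries a formal charge.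

Now the changes. Ha-Hb breaks. Hb ends up on the carboxyl carbon, where C7-Hb is the new bond. Ha ends up on the carbonyl oxygen, where O9-Ha is the new bond. C7-O9 drops to a single bond. The product, `C/C(=C\N)C[CH:7](O)[OH:9]`, is a geminal diol: C7 now bears two hydroxyl groups, Hb and the methylene carbon, and O9 is a hydroxyl oxygen bearing Ha.

The two barriers are taken from the separated molecules; one level serves throughout, B3LYP-D3(BJ)/def2-SVP, for geometries and harmonic frequencies too; free energies are for ideal gases at 1 atm each, 298.15 K; in this class two molecules meet at the saddle point. To reach a free energy of activation the electronic barrier is corrected for zero-point energy, for thermal enthalpy and, through minus the temperature times its change, for entropy. For this step the calculation gives 67.2 kcal/mol in electronic energy and 76.8 kcal/mol in free energy: its correction is +9.6 kcal/mol. Two molecules become one unit at the saddle point, so free motion turns into vibration: the entropy term alone comes to +9.7 kcal/mol. 44 steps of the class are counted: their median correction is +8.9 kcal/mol, and four of five run from +8.0 kcal/mol to +10.2 kcal/mol; this step's correction lies inside that range. An estimate for a further step of the class: its electronic barrier and 8.9 kcal/mol on top, give or take 1.3 kcal/mol; at least four counted steps in five bear that out. Applied here the rule yields 76.1 kcal/mol, the calculation 76.8 kcal/mol; that leaves 0.7 kcal/mol, which is inside the margin.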